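`Cl[C:9](=[CH2:4])[CH:5]=[O:8].CO[C:3](OC)=[CH2:1]>>CO[C:3]1(OC)[CH2:4][C:9](Cl)=[CH:5][O:8][CH2:1]1`

`F[C:9](=[CH2:4])[CH:5]=[O:8].CO[C:3](OC)=[CH2:1]>>CO[C:3]1(OC)[CH2:4][C:9](F)=[CH:5][O:8][CH2:1]1`

Each of the two reactions drawn here, read from left to right, is a hetero-Diels-Alder reaction of a heterodiene with an alkene.

The chloro member and the fluoro member share the same alkene, `[CH2:1]=[C:3](OC)OC`: a methylene end, C1, is double-bonded to C3, and C3 carries two methoxy groups. They also share the same heterodiene skeleton, a small unsaturated aldehyde. C4 is a methylene end double-bonded to C9, C9 is joined to C5, and C5 is the aldehyde carbon, double-bonded to O8. In both reactions two bonds form: C4-C3 and O8-C1. Neither reaction breaks a bond outright. C4-C9, C5-O8 and C3-C1 each drop to a single bond, and C9-C5 rises to a double bond. The one group that is changed is the halogen on C9: chlorine in the chloro member, fluorine in the fluoro member. C9 takes no new bond of its own. It stands directly next to C4, one of the two carbons that the new C4-C3 bond joins, and next to C5. The products are `CO[C:3]1(OC)[CH2:1][O:8][CH:5]=[C:9](Cl)[CH2:4]1` and `CO[C:3]1(OC)[CH2:1][O:8][CH:5]=[C:9](F)[CH2:4]1`. Each is a six-membered ring of five carbons and one oxygen. The ring keeps both methoxy groups on C3 and the halogen on C9.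

Either member's barrier starts from the separated molecules; the energies in both media rest on the geometries optimised in the gas phase; electronic energy and the level B3LYP-D3(BJ)/def2-SVP apply to every barrier here; gaps of 1.0 kcal/mol or less are left uncalled.

In the gas phase, the chloro member has a barrier of 27.2 kcal/mol and the fluoro member one of 29.1 kcal/mol; the gap is 1.9 kcal/mol, and the lower barrier is the chloro member's.

The chloro member comes to a barrier of 27.9 kcal/mol in a conductor-like polarizable continuum model of toluene, the fluoro member to one of 29.8 kcal/mol: the chloro member has the lower barrier, by 1.9 kcal/mol.

Set against the gas phase, the conductor-like model of toluene moves the chloro member's barrier by +0.7 kcal/mol and the fluoro member's by +0.7 kcal/mol; the gap, the fluoro member's barrier less the chloro member's, stays at +1.9 kcal/mol: unchanged to the tenth.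

With 110 pairs of 138 reactions of this class counted, the same change of medium moves a barrier by 0.5 kcal/mol in the median and a pair's gap by 0.2 kcal/mol, sizes without sign; eight of ten gaps move by 0.6 kcal/mol or less; 65 of the pairs have a gap that is called in the gas phase: in the conductor-like model of toluene the order is kept in 63 of these, turned round in none and too close to call in 2; this pair is among those counted.

Where a further pair of the class comes in, the estimate of the gap in the conductor-like model of toluene is the gap in the gas phase, to within 0.6 kcal/mol in eight cases of ten; a barrier by itself moves by 0.5 kcal/mol in the median, at least twice as far as a gap (0.2 kcal/mol); what is counted is what the change of medium does to a pair's gap, not the error of the continuum model.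

Here the gap moves by 0.0 kcal/mol, which is within the allowance of 0.6 kcal/mol; and the order stands: the lower barrier is the chloro member's in the gas phase and in the conductor-like model of toluene.

How often such an estimate holds was counted on some computed cases of the class; for further cases it may hold less often.

B3LYP-D3(BJ)/def2-SVP puts the gas-phase barriers too low: on the same geometries ωB97M-V/def2-TZVP gives 35.8 kcal/mol for the chloro member and 38.0 kcal/mol for the fluoro member.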